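A: The bonds to make and break stand in `Cl[C:8][CH2:7]c1ccco1>>Cl/[CH:8]=[CH:7]/c1ccco1`: H7-C8 forms, H7-C7 breaks, and C7-C8 rises to a double bond. H7 travels from C7 to its neighbour C8, the carbon that bears the chlorine.

B: That is the 2-furyl member. What is its partner in the comparison?

A: The pentafluorophenyl member, `Fc1c(F)c(F)c([CH2:7][C:8]Cl)c(F)c1F>>Fc1c(F)c(F)c(/[CH:7]=[CH:8]/Cl)c(F)c1F`. The same three bonds change, and the chlorine stays on C8. The one difference is the group on C7: the 2-furyl ring has five ring atoms, the pentafluorophenyl ring has six.

B: The change therefore sits directly on a reacting atom, the carbon that gives up H7 and ends in the double bond to C8. What is open, then? How high is the barrier in each member? Does the swap on C7 show in H7-C7, the bond on the carbon that carries the group? Does it show in H7-C8, on the neighbouring carbon? And where does each step end?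

A: Start with the barrier. Energies here follow one convention: unless something else is named, an energy here is an electronic energy at ωB97M-V/def2-TZVP on geometries from B3LYP-D3(BJ)/def2-SVP in the gas phase, and a barrier is counted from the reactant at its lowest located minimum. On that footing, going from the 2-furyl member to the pentafluorophenyl member raises the barrier in electronic energy above the reactant at its lowest located minimum at ωB97M-V/def2-TZVP//B3LYP-D3(BJ)/def2-SVP in the gas phase by 5.9 kcal/mol, from 8.6 kcal/mol to 14.5 kcal/mol.

B: Now the two saddle points. Where on the path does each one lie?

A: For the bond changes, bond orders are Wiberg bond orders in the IAO basis, at B3LYP-D3(BJ)/def2-SVP. As for position, the transition state is central in both members.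

B: The group stands on C7, so H7-C7 is the bond to ask about, and then H7-C8. How far has each come in the two members, and how evenly do they change?

A: Set the two transition states side by side: the two members are about the same in the mean share of their change in bond order that the two forming and breaking bonds have made, the share of its change in bond order that H7-C8 has made, the share of its change in bond order that H7-C7 has made and the synchronicity, all at the transition state.

B: Then on to the end of the path. What are the products, and what does each step release?

A: The products are `Cl/C=C/c1ccco1` and `Fc1c(F)c(F)c(/C=C/Cl)c(F)c1F`. For the two steps, the reaction energy in electronic energy between the separate, relaxed molecules of the two sides at ωB97M-V/def2-TZVP//B3LYP-D3(BJ)/def2-SVP in the gas phase for the pentafluorophenyl member, -58.3 kcal/mol, is higher than that for the 2-furyl member, -61.7 kcal/mol.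

B: And the barriers at the level used for the geometries?

A: There, the barrier in electronic energy above the reactant at its lowest located minimum at B3LYP-D3(BJ)/def2-SVP in the gas phase for the pentafluorophenyl member, 15.0 kcal/mol, is higher than that for the 2-furyl member, 8.3 kcal/mol.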